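`C[Si](C)(C)O/[CH:5]=[CH:1]\[O:3][CH2:6]/[CH:7]=[CH:8]/C`

We have one bond to make and one to break, C5-C8 and O3-C6, and this is the reaction on the board: `C[Si](C)(C)O/[CH:5]=[CH:1]\[O:3][CH2:6]/[CH:7]=[CH:8]/C>>C[Si](C)(C)O[C@@H:5]([C@H:8](C)[CH:7]=[CH2:6])[CH:1]=[O:3]`. Let us read the left side slowly. O3 holds C6, a methylene end; C6 is joined to C7, and C7 is doubly bonded to C8, which bears a methyl group. On its other side O3 holds C1, doubly bonded to C5, and C5 bears the trimethylsilyloxy group. So C5 and C8 are the two ends that have to meet. On the right, C1-O3 rises to a double bond and C5-C1 drops to a single bond, which gives an aldehyde; C6-C7 rises to a double bond and C7-C8 drops to a single bond, which gives a terminal alkene.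

As drawn, from left to right, this step is a Claisen-type [3,3]-sigmatropic rearrangement of an allyl vinyl or allyl aryl ether, sulfide or amine.

Going round from C5 through C1, O3, C6 and C7 to C8, we count the ring of six reacting atoms at the saddle point, and its shape is a boat. That saddle point and the minima on both sides are optimised at B3LYP-D3(BJ)/def2-SVP, and every other level on our board is a single point on those geometries.

So we have open questions. How high is the barrier at the geometry's own level? How far does that number differ at each other level? And what reaction energy does each level give?

We agree on a convention: what follows is electronic energy at B3LYP-D3(BJ)/def2-SVP in the gas phase, with each barrier counted from the reactant at its lowest located minimum, wherever nothing else is named.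

Let us take the shifts, beginning with a change of basis set. From B3LYP-D3(BJ)/def2-SVP to B3LYP-D3(BJ)/6-31G(d)//B3LYP-D3(BJ)/def2-SVP the barrier, counted from the reactant at its lowest located minimum, moves by 0.5 kcal/mol: the two values count as about the same; both barriers are in electronic energy in the gas phase. Now the same basis set with the dispersion term left out of the level. From B3LYP-D3(BJ)/def2-SVP to B3LYP/6-31G(d)//B3LYP-D3(BJ)/def2-SVP the barrier, counted from the reactant at its lowest located minimum, rises by 2.5 kcal/mol; both barriers are in electronic energy in the gas phase. Next is a level with another functional name that keeps the geometry's basis set. From B3LYP-D3(BJ)/def2-SVP to ωB97X-D/def2-SVP//B3LYP-D3(BJ)/def2-SVP the barrier, counted from the reactant at its lowest located minimum, rises by 8.6 kcal/mol; both barriers are in electronic energy in the gas phase. Two levels remain, and they share a basis set. From B3LYP-D3(BJ)/def2-SVP to ωB97M-V/def2-TZVP//B3LYP-D3(BJ)/def2-SVP the barrier, counted from the reactant at its lowest located minimum, rises by 8.8 kcal/mol; both barriers are in electronic energy in the gas phase. For the other one, from B3LYP-D3(BJ)/def2-SVP to M06-2X/def2-TZVP//B3LYP-D3(BJ)/def2-SVP the barrier, counted from the reactant at its lowest located minimum, rises by 9.8 kcal/mol; both barriers are in electronic energy in the gas phase.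

Now the barriers themselves, in the same order. Our saddle point carries a 22.7 kcal/mol barrier above the reactant at its lowest located minimum, in electronic energy at B3LYP-D3(BJ)/def2-SVP in the gas phase. Next on the board we write a 22.2 kcal/mol barrier above the reactant at its lowest located minimum, in electronic energy at B3LYP-D3(BJ)/6-31G(d)//B3LYP-D3(BJ)/def2-SVP in the gas phase. Then comes a 25.2 kcal/mol barrier above the reactant at its lowest located minimum, in electronic energy at B3LYP/6-31G(d)//B3LYP-D3(BJ)/def2-SVP in the gas phase. Beneath it stands a 31.3 kcal/mol barrier above the reactant at its lowest located minimum, in electronic energy at ωB97X-D/def2-SVP//B3LYP-D3(BJ)/def2-SVP in the gas phase. The calculation continues with a 31.5 kcal/mol barrier above the reactant at its lowest located minimum, in electronic energy at ωB97M-V/def2-TZVP//B3LYP-D3(BJ)/def2-SVP in the gas phase. The column closes with a 32.5 kcal/mol barrier above the reactant at its lowest located minimum, in electronic energy at M06-2X/def2-TZVP//B3LYP-D3(BJ)/def2-SVP in the gas phase.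

Now the right side of the step, where C5-C8 has formed and O3-C6 is lost. We begin with a reaction energy of -15.9 kcal/mol between the reactant and the product, each at its lowest located minimum, in electronic energy at B3LYP-D3(BJ)/def2-SVP in the gas phase. Next we write a reaction energy of -16.9 kcal/mol between the reactant and the product, each at its lowest located minimum, in electronic energy at B3LYP-D3(BJ)/6-31G(d)//B3LYP-D3(BJ)/def2-SVP in the gas phase. Then comes a reaction energy of -15.9 kcal/mol between the reactant and the product, each at its lowest located minimum, in electronic energy at B3LYP/6-31G(d)//B3LYP-D3(BJ)/def2-SVP in the gas phase. Beneath it stands a reaction energy of -18.0 kcal/mol between the reactant and the product, each at its lowest located minimum, in electronic energy at ωB97X-D/def2-SVP//B3LYP-D3(BJ)/def2-SVP in the gas phase. The calculation continues with a reaction energy of -18.3 kcal/mol between the reactant and the product, each at its lowest located minimum, in electronic energy at ωB97M-V/def2-TZVP//B3LYP-D3(BJ)/def2-SVP in the gas phase. The column closes with a reaction energy of -15.4 kcal/mol between the reactant and the product, each at its lowest located minimum, in electronic energy at M06-2X/def2-TZVP//B3LYP-D3(BJ)/def2-SVP in the gas phase.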